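The forecaster could see the drawn structures and which bonds change, and it could see no number from the calculation. The step as drawn is `Cn1c2c([c:3]([Cl:2])c1)c(COC(c1coc(/C=C\CNC(=O)OC)n1)=O)ccc2.[n-:5]1nccc1>>c12n(c[c:3](c2c(COC(c2nc(oc2)/C=C\CNC(OC)=O)=O)ccc1)-[n:5]1nccc1)C.[Cl-:2]`. As drawn, the step is an attack by an anionic nucleophile on a halogen-bearing aromatic carbon. Cl2 sits on C3, a carbon of the five-membered ring, and the pyrazolide carries its negative charge on N5. Between the two sides, C3-N5 forms and C3-Cl2 breaks.

A chemist looks at the carbon under attack, and so did the forecaster. The forecaster reasoned that C3 was a poor site for this attack. It expected the ring nitrogen and its methyl group to push electron density onto that carbon. It reasoned that no nitro, cyano or carbonyl group on the ring would hold the negative charge. The forecaster judged the ester and the oxazole too remote to spread that charge. The forecaster thought the pyrazolide a delocalised anion and therefore a modest nucleophile. It expected the attraction between the two partners to be partly lost at the saddle point. The forecaster inferred its estimate of the barrier from these factors.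

The forecaster then turned to the geometry. It reasoned that a poorly activated ring would need substantial bond breaking before the nucleophile got its reward. It expected C3-Cl2 to be clearly stretched at the saddle point. The forecaster also expected C3-N5 to be fairly advanced, since a compact nitrogen would have to get close to push out chloride.

The structures and energies rest on the neural network potential OrbMol v2. Gas-phase electronic energy is meant, counted from the complex of the two partners, except where stated.

For attack at C3, the computation shows a 31.9 kcal/mol barrier. The blind forecast of 35.0 kcal/mol for the barrier lay 3.1 kcal/mol too high. For the step as a whole, the computed energies come to a reaction energy that comes to -46.6 kcal/mol from the first minimum to the last, with the products together as one complex. The path was traced from a single initial conformer.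

Now the bonds themselves, which are what a chemist wants to picture. GFN2-xTB supplied both the charges and the Wiberg bond orders.

On the breaking side, the optimised structures have a C3-Cl2 length of 1.73 Å at the path's start and a C3-Cl2 distance of 1.84 Å in the transition state. The forecast of 2.20 Å for C3-Cl2 turned out 0.36 Å too long. The saddle point has C3-Cl2 with a bond order of 0.85, beside C3-N5 with a bond order of 0.49.

On the forming side, the optimised structures have C3-N5 measuring 1.41 Å at the path's end and a C3-N5 distance of 1.81 Å at the saddle point. The guess of 1.75 Å for C3-N5 was 0.06 Å too short. The potential was fitted to ωB97M-V in def2-TZVPD. A correction fitted to DFT on related steps lowered the energy of the saddle point by three tenths of a kcal/mol.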